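What sits on the reacting atoms? In `CC(=O)O[C:7]([CH:1]=[CH2:3])=[CH2:4].N#C[C:9]#[CH:6]>>CC(=O)O[C:7]1=[CH:1][CH2:3][CH:6]=[C:9](C#N)[CH2:4]1`, the ester oxygen hangs on C7, and C7 is joined to both C1 and C4. C9 carries the cyano group, and C6 carries one hydrogen. C3 and C4 are methylene ends.

What has to change? The new bonds are C3-C6 and C4-C9. C1-C7 rises to a double bond, while C3-C1 and C7-C4 drop to a single bond and C6-C9 drops from a triple to a double bond. A ring of six atoms closes. The step drawn here, read from left to right, is a Diels-Alder reaction with an alkyne as the dienophile.

What should one expect from these groups, before any number? The forecaster reasoned that the oxygen on C7 would raise the electron density at the diene ends. It reasoned that the cyano group would make the alkyne electron poor, and that this pairing would lower the barrier. The forecaster argued that an alkyne should react less readily than a comparably activated alkene because the forming bonds would have to bend its linear framework. The forecaster judged that the orientation drawn would add no penalty. The forecaster assumed that reaching the cisoid conformation would cost the diene a little. The forecaster reasoned that alkyne cases should release more energy than alkene cases because the triple bond would be relieved.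

So how high is the climb, and from where is it counted? Unless something else is named, barriers are counted from the separated molecules and given in electronic energy, in the gas phase, at ωB97M-V/def2-TZVP//B3LYP-D3(BJ)/def2-SVP. The calculation finds an 18.6 kcal/mol barrier at ωB97M-V/def2-TZVP//B3LYP-D3(BJ)/def2-SVP in the gas phase, in electronic energy, above the separated molecules. As to that height, the blind forecast of 18.0 kcal/mol for the barrier in electronic energy above the separated molecules at ωB97M-V/def2-TZVP//B3LYP-D3(BJ)/def2-SVP in the gas phase lies 0.6 kcal/mol under the calculated value and counts as a hit.

What changes if the count starts elsewhere? The two partners can also meet in a complex. That start gives a 21.9 kcal/mol barrier at ωB97M-V/def2-TZVP//B3LYP-D3(BJ)/def2-SVP in the gas phase, in electronic energy, above the complex of the two partners. How far apart do the two starting points lie on the method of the geometries? Counted from the complex of the two partners the barrier in electronic energy at B3LYP-D3(BJ)/def2-SVP in the gas phase is 3.2 kcal/mol higher than counted from the separated molecules. The depth of the complex is no sharp number here: in a double-zeta basis close partners borrow each other's basis functions, and that lowers both the complex and the transition state by a few kcal/mol against the separated molecules.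

What does the choice of method contribute? One set of structures, the saddle point and the minima on both sides as optimised at B3LYP-D3(BJ)/def2-SVP, gives a barrier in electronic energy above the separated molecules in the gas phase of 13.7 kcal/mol at B3LYP-D3(BJ)/def2-SVP, 15.2 kcal/mol at B3LYP-D3(BJ)/def2-TZVP, 19.1 kcal/mol at ωB97X-D/def2-TZVP and 18.6 kcal/mol at ωB97M-V/def2-TZVP. The basis set alone is one change: with B3LYP-D3(BJ)/def2-SVP as the reference, B3LYP-D3(BJ)/def2-TZVP//B3LYP-D3(BJ)/def2-SVP gives a barrier, counted from the separated molecules, that is 1.5 kcal/mol higher, in electronic energy in the gas phase. Swapping the functional as well is another: with B3LYP-D3(BJ)/def2-SVP as the reference, ωB97X-D/def2-TZVP//B3LYP-D3(BJ)/def2-SVP gives a barrier, counted from the separated molecules, that is 5.4 kcal/mol higher, in electronic energy in the gas phase.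

Last, what do the surroundings contribute? At B3LYP-D3(BJ)/def2-SVP, in electronic energy, a conductor-like polarizable continuum model of acetonitrile in place of the gas phase lowers the barrier, counted from the separated molecules, by 1.8 kcal/mol. At B3LYP-D3(BJ)/def2-SVP, in electronic energy, the SMD (solvation model based on density) continuum model of acetonitrile in place of the gas phase lowers the barrier, counted from the separated molecules, by 2.7 kcal/mol. At B3LYP-D3(BJ)/def2-SVP, in electronic energy, a conductor-like polarizable continuum model of toluene in place of the gas phase moves the barrier, counted from the separated molecules, by 1.0 kcal/mol: the two values count as about the same. At B3LYP-D3(BJ)/def2-SVP, in electronic energy, the SMD (solvation model based on density) continuum model of toluene in place of the gas phase lowers the barrier, counted from the separated molecules, by 1.3 kcal/mol.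

Where does the step lead? The path ends with a reaction energy of -66.8 kcal/mol at ωB97M-V/def2-TZVP//B3LYP-D3(BJ)/def2-SVP in the gas phase, in electronic energy, between the minima at the two ends of the path. The geometries' own method shows a reaction energy of -65.8 kcal/mol at B3LYP-D3(BJ)/def2-SVP in the gas phase, in electronic energy, between the minima at the two ends of the path. The two sides give a reaction energy of -70.0 kcal/mol at ωB97M-V/def2-TZVP//B3LYP-D3(BJ)/def2-SVP in the gas phase, in electronic energy, between the separate, relaxed molecules of the two sides. The blind forecast of -50.0 kcal/mol for the reaction energy in electronic energy between the separate, relaxed molecules of the two sides at ωB97M-V/def2-TZVP//B3LYP-D3(BJ)/def2-SVP in the gas phase lies 20.0 kcal/mol over the calculated value.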